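In the acid `C[C:9](O)=[O:1]`, the carbon C9 carries a methyl group and a hydroxyl group and is doubly bonded to the oxygen O1. In the amino alcohol `O[CH2:5][CH2:6][NH2:7]`, two methylene carbons stand side by side: C5 bears a hydroxyl group, and C6 bears the amino group, whose nitrogen N7 holds the hydrogen H7. The step as drawn is `C[C:9](O)=[O:1].O[CH2:5][CH2:6][NH2:7]>>C[C:9](O)([OH:1])[CH2:5]O.[NH:7]=[CH2:6]`. Comparing the two sides, two bonds form and two break: C5-C9 forms and H7-O1 forms, while C5-C6 breaks and N7-H7 breaks. In the same step, C6-N7 rises to a double bond and C9-O1 drops to a single bond. The amino alcohol is cut between its two methylene carbons. The carbon C5 keeps its hydroxyl group and becomes a substituent on C9, giving `C[C:9](O)([OH:1])[CH2:5]O`, in which C9 holds four single bonds. The carbon C6 stays on N7, and these two atoms make up `[CH2:6]=[NH:7]`. The hydrogen H7 moves from the nitrogen N7 to the oxygen O1. In the transition state, the reacting atoms C5, C6, N7, H7, O1 and C9 form a ring of six atoms.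

Several questions stand open. Where on the path does the transition state lie, and how high is it? Do the bonds change together or one after the other? For the energies, the level is B3LYP-D3(BJ)/def2-SVP in the gas phase and the energies are given in electronic energy, unless something else is named; a barrier is counted from the complex of the two partners. For the bonds, by bond order is meant the Wiberg bond order in the IAO basis, by charge the IAO charge.

The places to look are the carbon C5, set between C6 and C9, and the hydrogen H7, set between N7 and O1. 24% into the stretch of the path in which the bonds change, the electronic energy at B3LYP-D3(BJ)/def2-SVP in the gas phase stands at 49.6 kcal/mol above the complex of the two partners; C5-C9 is 2.48 Å long (bond order 0.06), H7-O1 is 1.83 Å long (0.06), C5-C6 is 2.01 Å long (0.76), N7-H7 is 1.02 Å long (0.86).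

The next place to look is the saddle point, with the same four bonds in view. The transition state lies at 57% of the stretch of the path in which the bonds change. 57% into the stretch of the path in which the bonds change, the electronic energy at B3LYP-D3(BJ)/def2-SVP in the gas phase stands at 78.8 kcal/mol above the complex of the two partners; C5-C9 is 2.10 Å long (bond order 0.49), H7-O1 is 1.62 Å long (0.15), C5-C6 is 2.39 Å long (0.26), N7-H7 is 1.06 Å long (0.73). How far have the bond changes come at this saddle point? Judged by how far the bond changes have come, the transition state is central. Its height is a barrier of 78.8 kcal/mol in electronic energy above the complex of the two partners at B3LYP-D3(BJ)/def2-SVP in the gas phase. Beside it stands a barrier of 85.8 kcal/mol in electronic energy above the complex of the two partners at ωB97M-V/def2-TZVP//B3LYP-D3(BJ)/def2-SVP in the gas phase.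

What is the sequence of the changes? The carbon-carbon bond that is cut can be set against the two bonds around the moving hydrogen. Along the path C5-C6 changes before H7-O1, and along the path N7-H7 lags behind C5-C6. The positions on the path are these: C5-C6 is half changed at 43% of the stretch of the path in which the bonds change; N7-H7 is half changed at 75% of that stretch; H7-O1 is half changed at 76% of that stretch. How many stages does the path have? The path has a single stage.

The remaining place to look lies beyond the saddle point, with the two bonds of H7 and the new bond at C5 in view. 99% into the stretch of the path in which the bonds change, the electronic energy at B3LYP-D3(BJ)/def2-SVP in the gas phase stands at 43.4 kcal/mol above the complex of the two partners; C5-C9 is 1.64 Å long (bond order 0.91), H7-O1 is 1.02 Å long (0.68), C5-C6 is 2.66 Å long (0.02), N7-H7 is 1.61 Å long (0.20). The point at 99% of that stretch is not the path's end: its energy stands 20.8 kcal/mol above the minimum at the product end of the path. The step carries a reaction energy of 22.6 kcal/mol in electronic energy between the minima at the two ends of the path at B3LYP-D3(BJ)/def2-SVP in the gas phase.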